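Start with what is drawn. The substrate `[CH3:4][CH2:6][Br:7]` is an ethyl group carrying a bromine: C6 bears Br7 and two hydrogens, and its neighbour C4 is a methyl carbon with nothing on it except hydrogens, one of them H4. The other partner is a bare bromide ion, `[Br-:1]`. For the step `[Br-:1].[CH3:4][CH2:6][Br:7]>>[BrH:1].[CH2:4]=[CH2:6].[Br-:7]` to happen, Br1-H4 forms, H4-C4 breaks, C6-Br7 breaks, and C4-C6 rises to a double bond. The shape of the transition state is anti.

What would one expect from this alone? The forecaster reasoned that the bonds given up should be worth more than those gained. It reasoned that a free bromide stands on both sides, so the polar medium should hardly tilt the balance. The products were therefore expected to lie above the starting materials. For the barrier, the forecaster argued that bromide should be a poor base and that the hydrogen on the methyl carbon should not be acidic. It thought that the negative charge would be spread out at the saddle point, which the medium should stabilise less than the compact free ion. The forecaster concluded that the saddle point should sit above the products.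

Now the energies, and first their convention: the level is ωB97M-V/def2-TZVP//B3LYP-D3(BJ)/ma-def2-SVP (with p functions on hydrogen) in a conductor-like polarizable continuum model of acetonitrile and the energies are given in electronic energy, unless something else is named; a barrier is counted from the separated molecules; the geometries were optimised in that medium too. On that footing the elimination shows a barrier of 34.3 kcal/mol in electronic energy above the separated molecules at ωB97M-V/def2-TZVP//B3LYP-D3(BJ)/ma-def2-SVP (with p functions on hydrogen) in a conductor-like polarizable continuum model of acetonitrile. The blind forecast of 32.0 kcal/mol for the barrier in electronic energy above the separated molecules at ωB97M-V/def2-TZVP//B3LYP-D3(BJ)/ma-def2-SVP (with p functions on hydrogen) in a conductor-like polarizable continuum model of acetonitrile was 2.3 kcal/mol too low. Across the whole step, from one side to the other, the blind forecast of 20.0 kcal/mol for the reaction energy in electronic energy between the separate, relaxed molecules of the two sides at ωB97M-V/def2-TZVP//B3LYP-D3(BJ)/ma-def2-SVP (with p functions on hydrogen) in a conductor-like polarizable continuum model of acetonitrile was 3.5 kcal/mol too low.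

That same saddle point can be quoted in other kinds of energy. As a start, going from electronic energy to electronic energy with zero-point energy at B3LYP-D3(BJ)/ma-def2-SVP (with p functions on hydrogen) in a conductor-like polarizable continuum model of acetonitrile lowers the barrier, counted from the separated molecules, by 5.2 kcal/mol. Next, going from electronic energy to enthalpy at B3LYP-D3(BJ)/ma-def2-SVP (with p functions on hydrogen) in a conductor-like polarizable continuum model of acetonitrile lowers the barrier, counted from the separated molecules, by 5.0 kcal/mol. The enthalpy of activation is the difference in heat content between the saddle point and the starting molecules, thermal energy of motion included. One step on, going from electronic energy to free energy (harmonic, 1 atm) at B3LYP-D3(BJ)/ma-def2-SVP (with p functions on hydrogen) in a conductor-like polarizable continuum model of acetonitrile moves the barrier, counted from the separated molecules, by 0.4 kcal/mol, which counts as about the same. With the soft vibrations handled differently, going from electronic energy to free energy (low modes after Grimme, 1 atm) at B3LYP-D3(BJ)/ma-def2-SVP (with p functions on hydrogen) in a conductor-like polarizable continuum model of acetonitrile raises the barrier, counted from the separated molecules, by 1.3 kcal/mol. Changing the standard state as well leaves the elimination with a barrier of 33.7 kcal/mol in free energy (low modes after Grimme, 1 M) above the separated molecules at ωB97M-V/def2-TZVP//B3LYP-D3(BJ)/ma-def2-SVP (with p functions on hydrogen) in a conductor-like polarizable continuum model of acetonitrile.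

The method itself is the remaining choice: with the saddle point and the minima on both sides kept as optimised at B3LYP-D3(BJ)/ma-def2-SVP (with p functions on hydrogen), the barrier in electronic energy above the separated molecules in a conductor-like polarizable continuum model of acetonitrile comes to 28.0 kcal/mol at B3LYP-D3(BJ)/ma-def2-SVP (with p functions on hydrogen), 33.5 kcal/mol at M06-2X/def2-TZVP, 31.3 kcal/mol at PBE0-D3(BJ)/def2-TZVP and 34.3 kcal/mol at ωB97M-V/def2-TZVP.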